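`N#Cc1cccc([C:6]2=[C:3](F)[C:8](=[O:9])[C:10](=[O:4])[O:1]2)c1>>N#Cc1cccc([C:6]([C:3](F)=[C:8]=[O:9])=[O:1])c1.[C-:10]#[O+:4]`

`Fc1ccc([C:6]2=[C:3](F)[C:8](=[O:9])[C:10](=[O:4])[O:1]2)cc1>>[O+:4]#[C-:10].Fc1ccc([C:6](=[O:1])[C:3](F)=[C:8]=[O:9])cc1`

Each of the two reactions drawn here, read from left to right, is a loss of carbon monoxide from a furan-2,3-dione to an alpha-oxoketene.

Both members start from a five-membered ring of one oxygen and four carbons, and that ring is drawn alike in each. Within it, O1 joins C6 and C10, C6 carries a double bond to C3, C3 bears a fluorine, and C8 and C10 are carbonyl carbons, with O9 on C8 and O4 on C10. In the 3-cyanophenyl member and the 4-fluorophenyl member the same two bonds break, O1-C10 and C10-C8, and no bond forms. C10 departs with O4 as carbon monoxide, and C10-O4 rises to a triple bond. On the remaining chain O1-C6 rises to a double bond, C3-C6 drops to a single bond and C8-C3 rises to a double bond. That leaves a ketone at C6 and a ketene unit running from C3 through C8 to O9, with the fluorine still on C3.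

The one group changed is the aryl ring on C6. The 3-cyanophenyl member has a cyano group meta to the aryl carbon bonded to C6; the 4-fluorophenyl member has a fluorine para to that carbon. C6 is in neither breaking bond, and it stands next to O1, which gives up its bond to C10. The cyano group and the para fluorine stand further off, out on the aryl ring. Each member's products are carbon monoxide and the alpha-oxoketene that keeps its own aryl ring on C6.

The kind of energy and the medium stay the same throughout: electronic energy, in the gas phase; either member's barrier starts from the reactant at its lowest located minimum; gaps of 1.0 kcal/mol or less are left uncalled; no structure is optimised anew for either level: the geometries are those of B3LYP-D3(BJ)/def2-SVP.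

The 3-cyanophenyl member comes to a barrier of 34.8 kcal/mol at B3LYP-D3(BJ)/def2-SVP, the 4-fluorophenyl member to one of 35.9 kcal/mol; the 3-cyanophenyl member's is the lower by 1.1 kcal/mol.

For the 3-cyanophenyl member the barrier at B3LYP-D3(BJ)/def2-TZVP is 30.8 kcal/mol, for the 4-fluorophenyl member it is 32.1 kcal/mol; between the two lies a gap of 1.3 kcal/mol, the 3-cyanophenyl member being the lower.

The barriers move by -4.0 kcal/mol for the 3-cyanophenyl member and by -3.8 kcal/mol for the 4-fluorophenyl member between B3LYP-D3(BJ)/def2-SVP and B3LYP-D3(BJ)/def2-TZVP; the 4-fluorophenyl member's barrier less the 3-cyanophenyl member's makes a gap of +1.1 kcal/mol before the change and of +1.3 kcal/mol after, a move of 0.2 kcal/mol.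

Over 391 counted pairs, made of 284 reactions of this class, a single barrier moves by a median of 3.5 kcal/mol, the gap of a pair by a median of 0.2 kcal/mol, signs left aside; eight of ten gaps stay within 0.7 kcal/mol; 226 of the pairs have a gap that is called at B3LYP-D3(BJ)/def2-SVP: at B3LYP-D3(BJ)/def2-TZVP the order is kept in 209 of these, turned round in none and too close to call in 17; the class's count takes in this pair too.

As for a further pair of this class, carry the gap over from B3LYP-D3(BJ)/def2-SVP to B3LYP-D3(BJ)/def2-TZVP unchanged and allow 0.7 kcal/mol, which covers eight cases of ten; a barrier by itself moves by 3.5 kcal/mol in the median, at least twice as far as a gap (0.2 kcal/mol); these numbers leave aside how near either level comes to the truth.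

Worked on this pair: a move of 0.2 kcal/mol, within the allowance of 0.7 kcal/mol; the order of the two holds, with the 3-cyanophenyl member the lower at B3LYP-D3(BJ)/def2-SVP as at B3LYP-D3(BJ)/def2-TZVP.

How often such an estimate holds was counted on some computed cases of the class; for further cases it may hold less often.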